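As drawn in `CC(C)(C)[C:2]1=[CH:4][C@@H:11]2[O:5][C:8](=O)[C@@:3]1(C(F)(F)F)[CH:9]=[CH:7]2>>O=[C:8]=[O:5].CC(C)(C)[c:2]1[c:3](C(F)(F)F)[cH:9][cH:7][cH:11][cH:4]1`, C3 bears a trifluoromethyl group and its ring neighbour C2 a tert-butyl group. The remaining bonds of C3 go to C9 and to the carbonyl carbon C8. C11, the other carbon that loses a bond, bears a hydrogen and is joined to C4, C7 and the oxygen O5. C4 carries a hydrogen and shares a double bond with C2, while C7 and C9, each with a hydrogen, share a second carbon-carbon double bond. The reactant holds a ring of six carbon atoms. It is a lactone as well: the ester unit of C8 and O5, with the carbonyl oxygen on C8, joins C3 to C11, two atoms of that carbon ring. In the reaction, C3-C8 breaks and C11-O5 breaks, and the ester unit leaves as carbon dioxide, in which O5-C8 rises to a double bond and C8 bears two doubly bonded oxygens. The second product is a benzene ring: C11 is now joined only to C4, C7 and its hydrogen, and C3 only to C2, C9 and the trifluoromethyl group. This reaction's class has a card (a summary in numbers, counted over reactions of one class), which rests on 30 reactions of our own computing; each is, as drawn, a retro-Diels-Alder loss of carbon dioxide from the bicyclic adduct of a 2-pyrone and an alkyne; these reactions all start from the adduct of a 2-pyrone with one group at position 3, and a terminal alkyne; in all they have 16 to 22 non-hydrogen atoms. Measured from the minimum at the reactant end of the path, every barrier here is an electronic energy at ωB97M-V/def2-TZVP//B3LYP-D3(BJ)/def2-SVP in the gas phase. 18.9 kcal/mol is the card's median barrier, and 17.3 kcal/mol to 20.0 kcal/mol holds eight of ten of its barriers. Tried on its own members, each left out in turn, the median of the others misses the calculated barrier by 0.7 kcal/mol on the mean; 97% of these estimates lie within two kcal/mol. Without this reaction in the count the card's median, its estimate, is 18.8 kcal/mol. This reaction's barrier from the calculation itself is 19.2 kcal/mol. This reaction's barrier falls inside the span of eight of ten of the card's barriers. By 0.4 kcal/mol the estimate is too low: a miss smaller than the card's mean error, 0.7 kcal/mol. At the saddle point, in eight of ten of the card's reactions C3-C8 measures between 1.76 Å and 1.84 Å; the card's estimate is 1.79 Å, the calculated length 1.79 Å; in eight of ten of the card's reactions C11-O5 measures between 1.86 Å and 1.92 Å; the card's estimate is 1.90 Å, the calculated length 1.92 Å.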